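Notes on this one, for later: `C[Si](C)(C)C[C:3]1=[CH:1][C@@H:8]([SiH3:9])[CH:4]=[CH:7]1>>C[Si](C)(C)C[C:3]1=[CH:7][C@H:4]([SiH3:9])[CH:8]=[CH:1]1`.

On seeing these two structures, the forecaster thought of silicon as a soft, polarisable migrating centre. It reasoned that a long, weak bond to carbon and low-lying acceptor character would let silicon bridge two carbons comfortably.

Now the drawing itself. The ring has five members in both structures. Going round it, C3 is bonded to C1, C1 to C8, C8 to C4, C4 to C7, and C7 back to C3. In the reactant Si9 sits on C8 and the double bonds are C3-C1 and C4-C7. In the product Si9 sits on C4 and the double bonds are C7-C3 and C8-C1. C8 and C4 are neighbours, so Si9 moves by one ring position. The Si9-C8 bond breaks and the Si9-C4 bond forms. C8-C1 and C7-C3 each rise to a double bond, while C4-C7 and C3-C1 each drop to a single bond. The trimethylsilylmethyl group stands on C3, which is neither of the two carbons exchanging the silicon.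

As drawn, from left to right, this step is a [1,5]-sigmatropic shift of a silyl group around a cyclopentadiene ring.

From there the forecaster expected the step to come easily. The forecaster reasoned that the group on C3 would only weakly perturb the energetics. It judged that reactant and product should be very nearly degenerate, and that silicon should see almost the same environment on C8 as on C4. The forecaster concluded that the transition state would be essentially symmetric. It pictured Si9 above the C8-C4 edge with both silicon-carbon distances stretched past a normal single bond. It expected the same stretched distance on both sides and a position central between reactant and product.

Energies next. Unless something else is named, an energy here is an electronic energy at PBE0-D3(BJ)/def2-SVP on geometries from B3LYP-D3(BJ)/def2-SVP in the gas phase, and a barrier is counted from the reactant at its lowest located minimum. The calculation gives a barrier of 12.6 kcal/mol in electronic energy above the reactant at its lowest located minimum at PBE0-D3(BJ)/def2-SVP//B3LYP-D3(BJ)/def2-SVP in the gas phase. The blind forecast of 14.0 kcal/mol for the barrier in electronic energy above the reactant at its lowest located minimum at PBE0-D3(BJ)/def2-SVP//B3LYP-D3(BJ)/def2-SVP in the gas phase was 1.4 kcal/mol too high, which counts as a hit. The other energy for these notes is a reaction energy in electronic energy between the separate, relaxed molecules of the two sides at PBE0-D3(BJ)/def2-SVP//B3LYP-D3(BJ)/def2-SVP in the gas phase that comes to 0.0 kcal/mol.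

Now the geometry, starting with the breaking bond: in the calculation the path opens with Si9-C8 measuring 1.92 Å at the reactant end of the path. The optimised saddle has Si9-C8 measuring 2.15 Å at the transition state. The forecast of 2.25 Å for Si9-C8 was 0.10 Å too long, which counts as a hit. On the receiving carbon, the path closes with Si9-C4 measuring 1.92 Å at the product end of the path. The same saddle has Si9-C4 measuring 2.15 Å at the transition state. On the new bond, the forecast of 2.25 Å for Si9-C4 was 0.10 Å too long, which counts as a hit.

Next, the electrons. By bond order is meant the Wiberg bond order in the IAO basis, by charge the IAO charge, at B3LYP-D3(BJ)/def2-SVP. The saddle carries an Si9-C8 bond order of 0.44 at the transition state and an Si9-C4 bond order of 0.44. One pair of ring bonds shows a C8-C1 bond order of 1.34 and a C4-C7 bond order of 1.34. The other pair shows a C7-C3 bond order of 1.41 and a C3-C1 bond order of 1.41.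

Charges go in pairs along the path. For silicon the calculation has Si9 with a charge of 0.65 e at the reactant end of the path and then Si9 with a charge of 0.68 e at the transition state. For the carbon it leaves there is C8 with a charge of -0.35 e at the reactant end of the path and then C8 with a charge of -0.24 e at the transition state. For the carbon it reaches there is C4 with a charge of -0.16 e at the reactant end of the path and then C4 with a charge of -0.24 e at the transition state.

How far have the bonds come? Si9-C8 has made 49% of its change in bond order, and Si9-C4 has made 51% of its change in bond order. The two forming and breaking bonds have made 50% of their change in bond order on average, with a synchronicity of 0.98 at the transition state. Along the path the bonds change in one stage. On the look of the saddle, the blind forecast that the transition state would be central holds: the transition state is central.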